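A: Start with the bonds in this step: `[CuH:1]<-1(<-[CH2:3]=[CH:2]1CN([C@@H](c1ccc(OC)cc1)C)CCN1CCN(CC1)C)<-[C]1N(CCN1c1c(cc(cc1C)C)C)c1c(C)cc(C)cc1C>>[Cu:1]([CH2:3][CH2:2]CN([C@@H](c1ccc(OC)cc1)C)CCN1CCN(CC1)C)<-[C]1N(c2c(cc(C)cc2C)C)CCN1c1c(C)cc(C)cc1C`

B: As the drawing has it, C2-H1 forms while Cu1-H1 and Cu1-C2 break.

A: The drawing shows an insertion of an alkene into a copper-hydrogen bond that leaves copper on the end carbon.

B: What sits on the metal at the start?

A: At the start Cu1 bears a dimesityl imidazolidinylidene carbene. Besides the carbene, Cu1 carries H1 and holds the alkene C2-C3 side-on. An arrow in the drawing marks a ligand atom that lends electrons to the metal, and arrows from neighbouring carbons stand together for one side-on hold.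

B: The source of both geometries and energies is OrbMol v2, which is a neural network potential; it was trained to reproduce ωB97M-V/def2-TZVPD, and a small network, taught at that level on copper hydride insertions that leave copper on the inner carbon and on like steps at other metals, but on none that leave copper on the end carbon, corrected both geometries and energies.

A: What hangs on the alkene?

B: C3 is a bare terminal methylene. C2 carries a methylene leading to a tertiary amine. That nitrogen bears a benzylic carbon with a methyl group and a methoxyphenyl ring, and also a chain ending in a saturated ring with two nitrogens, one of them methylated.

A: And after the step?

B: Cu1 stays bonded to C3 and to the carbene, and the former H1 sits on C2. The alkene is gone, and C2-C3 is a plain alkyl link.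

A: Which way does H1 add, then?

B: The direction of addition was set by the drawing and not found by the calculation, and the direction that puts Cu1 on C2 is not covered here.

A: Does the hydride have other partners in this molecule?

B: Whether the hydride would take another group of the molecule first was not examined.

A: And the spin state?

B: All three points were treated with paired spins, as a singlet.

A: Then the shape, starting at the metal. Cu1-H1 is 1.57 Å in the reactant form and 1.63 Å at the saddle. Cu1-C2 is 2.06 Å in the reactant form and 2.04 Å in the transition state.

B: Now the carbons. At the saddle point C2-H1 stands at 1.59 Å. In the reactant form C2-C3 is 1.38 Å, at the saddle point 1.44 Å.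

A: What about the product form?

B: No bond lengths are quoted for the end, as too few were checked.

A: And the energies?

B: The measure is gas-phase electronic energy, from the starting minimum.

A: The step takes a climb of 15.9 kcal/mol to the saddle point.

B: The barrier is that of one starting conformer.

A: The second minimum sits 21.0 kcal/mol below the first. The product form then has a barrier of 36.9 kcal/mol for the way back.

B: Electronic energies include no zero-point energy, and a hydrogen moves in this step.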